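The question is how high the barrier of the step `CC/[N:8]=[CH:6]/[CH:1]=[CH:2]\[O:9][C:3](C)=O>>CC[N:8](/[CH:6]=[CH:1]\[CH:2]=[O:9])[C:3](C)=O` lies and what its transition state looks like. The forecaster could see the structures, the bonds that change, the level and the medium, and it could see no number of the calculation. As drawn, from left to right, this step is a 1,5-shift of an acyl group from oxygen to nitrogen. In `CC/[N:8]=[CH:6]/[CH:1]=[CH:2]\[O:9][C:3](C)=O` the acetyl carbon C3 is bonded to O9, N8 carries the ethyl group and is double-bonded to C6, and C1 is double-bonded to C2. In `CC[N:8](/[CH:6]=[CH:1]\[CH:2]=[O:9])[C:3](C)=O` the acetyl carbon C3 is bonded to N8, which still carries the ethyl group, and O9 is the aldehyde oxygen on C2. N8-C3 forms and O9-C3 breaks. C6-C1 rises to a double bond, C2-O9 rises to a double bond, N8-C6 drops to a single bond and C1-C2 drops to a single bond.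

The forecaster reasoned that the lone pair of N8 would attack the carbonyl carbon C3 and that O9-C3 would loosen in the same motion. The ester carbonyl was expected to make C3 a good electrophile. O9 was expected to be a reasonable leaving group, with its developing negative charge spread into the growing enal. The imine nitrogen was thought to be a weak nucleophile, and the angle of attack was thought to be poor. The forecaster inferred the height of the barrier from these opposing effects. The forecaster expected N8-C3 to stay the longer of the two changing distances at the transition state. The forecaster concluded that the transition state would be central.

The level is ωB97M-V/def2-TZVP//B3LYP-D3(BJ)/def2-SVP in the gas phase and the energies are given in electronic energy, unless something else is named; a barrier is counted from the reactant at its lowest located minimum. The climb to the transition state comes out as a 15.0 kcal/mol barrier in electronic energy above the reactant at its lowest located minimum at ωB97M-V/def2-TZVP//B3LYP-D3(BJ)/def2-SVP in the gas phase. The blind forecast of 24.0 kcal/mol for the barrier in electronic energy above the reactant at its lowest located minimum at ωB97M-V/def2-TZVP//B3LYP-D3(BJ)/def2-SVP in the gas phase came out 9.0 kcal/mol too high. The energy balance of the step is a reaction energy of -5.2 kcal/mol in electronic energy between the separate, relaxed molecules of the two sides at ωB97M-V/def2-TZVP//B3LYP-D3(BJ)/def2-SVP in the gas phase.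

Now the geometry of the breaking bond. The computed path has O9-C3 at 1.38 Å at the reactant end of the path, and next O9-C3 at 1.57 Å at the transition state. The forecast of 1.85 Å for O9-C3 came out 0.28 Å too long. For the forming bond, the optimised structure has N8-C3 at 1.86 Å. The forecast of 1.98 Å for N8-C3 came out 0.12 Å too long, which counts as a hit. The path ends with N8-C3 at 1.42 Å at the product end of the path.

The motion across the barrier comes next. The optimised structure has a single imaginary frequency of 334i cm-1. Of the stretching of the two forming and breaking bonds in the imaginary mode, N8-C3 makes up 77%.

By bond order is meant the Wiberg bond order in the IAO basis, by charge the IAO charge, at B3LYP-D3(BJ)/def2-SVP. How far have the bonds come? The calculation finds a bond order of 0.46 for N8-C3 at the transition state beside a bond order of 0.67 for O9-C3. Along the chain stand a bond order of 1.23 for C6-C1 and a bond order of 1.26 for C2-O9. Next to them come a bond order of 1.66 for N8-C6 and a bond order of 1.55 for C1-C2.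

On the atoms, the computed path carries N8 with a charge of -0.28 e at the reactant end of the path and N8 with a charge of -0.19 e at the transition state. The oxygen has O9 with a charge of -0.32 e at the reactant end of the path and O9 with a charge of -0.35 e at the transition state. The carbonyl carbon has C3 with a charge of 0.54 e at the reactant end of the path and C3 with a charge of 0.51 e at the transition state.

There remains the position of the transition state along the path. N8-C3 stands at 42% of its change in bond order. O9-C3 stands at 32% of its change in bond order. The two forming and breaking bonds have made 37% of their change in bond order on average. The blind forecast that the transition state would be central does not hold: the transition state is early.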